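Both dienes, `[CH2:7]=[CH:2]/[CH:8]=[CH:5]/C(F)(F)F` and `[CH2:7]=[CH:2]/[CH:8]=[CH:5]/SC`, carry their one group on C5, a terminal carbon of the diene, and both meet the same partner, acrolein, `[CH2:9]=[CH:1]C=O`. In one member that group is trifluoromethyl, in the other methylthio, and nothing else in the structures differs. C5 is itself a reacting atom: C5-C1 forms to the carbon that bears the aldehyde, and C7-C9 forms between the unsubstituted end of the diene and the methylene end of acrolein. Two bonds form, and the reacting atoms make a ring of six atoms, in an endo arrangement, with the carbonyl group of acrolein s-cis to the reacting double bond beside it. In the drawn product C2-C8 rises to a double bond, while C7-C2, C8-C5 and C9-C1 each drop to a single bond. The group ends up on a ring carbon next to the carbon with the aldehyde.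

The forecaster reasoned that a diene should react faster the richer it is, with the aldehyde of acrolein withdrawing electrons. The sulfur lone pair of the methylthio group was thought to push density into the diene and narrow the frontier gap to acrolein. The trifluoromethyl group was thought to pull density out by induction and widen that gap. The forecaster expected both effects to point the same way, and it expected the methylthio member to have the lower barrier by the sum of the two.

Energies are given in electronic energy at ωB97M-V/def2-TZVP//B3LYP-D3(BJ)/def2-SVP in the gas phase, unless something else is named, and a barrier is counted from the separated molecules. The blind forecast that the methylthio member would have the lower barrier holds: the barrier in electronic energy above the separated molecules at ωB97M-V/def2-TZVP//B3LYP-D3(BJ)/def2-SVP in the gas phase for the methylthio member, 13.3 kcal/mol, is lower than that for the trifluoromethyl member, 16.3 kcal/mol. As to the size of the difference, the blind forecast of 6.0 kcal/mol for the gap by which the methylthio member would lie below the other, both barriers taken in electronic energy above the separated molecules at ωB97M-V/def2-TZVP//B3LYP-D3(BJ)/def2-SVP in the gas phase, came out 3.0 kcal/mol too large. In the calculation, the barrier in electronic energy above the separated molecules at ωB97M-V/def2-TZVP//B3LYP-D3(BJ)/def2-SVP in the gas phase of the methylthio member lies 3.0 kcal/mol below that of the trifluoromethyl member.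

The group stands on C5. The next bond to ask about is C5-C1. C5-C1 at the transition state of the trifluoromethyl member, 2.52 Å, is shorter than that bond at the transition state of the methylthio member, 2.71 Å. At the other end of the diene lies C7-C9. C7-C9 at the transition state of the trifluoromethyl member, 2.07 Å, is longer than that bond at the transition state of the methylthio member, 2.01 Å.

For the progress of these bonds, by bond order is meant the Wiberg bond order in the IAO basis, at B3LYP-D3(BJ)/def2-SVP. At the transition state of the trifluoromethyl member, C5-C1 is less advanced than C7-C9, and C7-C9 is further along than C5-C1 at the transition state of the methylthio member. On how evenly the two bonds change, the synchronicity at the transition state of the methylthio member, 0.50, is smaller than that at the transition state of the trifluoromethyl member, 0.66. The mean share of their change in bond order that the two forming bonds have made at the transition state of the trifluoromethyl member, 33%, and that at the transition state of the methylthio member, 32%, are about the same. Along the path, the transition state is early in both members.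

The step ends in the six-membered ring of the product, and the reaction energy in electronic energy between the separate, relaxed molecules of the two sides at ωB97M-V/def2-TZVP//B3LYP-D3(BJ)/def2-SVP in the gas phase for the trifluoromethyl member, -44.2 kcal/mol, and that for the methylthio member, -43.6 kcal/mol, are about the same. Beside the first difference stands a second pair of barriers: the barrier in electronic energy above the separated molecules at B3LYP-D3(BJ)/def2-SVP in the gas phase for the trifluoromethyl member, 8.5 kcal/mol, is higher than that for the methylthio member, 5.3 kcal/mol.

Does the C5-C1 distance at the transition state go along with the barrier here?

In this pair the lower barrier in electronic energy above the separated molecules at ωB97M-V/def2-TZVP//B3LYP-D3(BJ)/def2-SVP in the gas phase goes with the longer C5-C1 distance at the transition state.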